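The job in `CC(C)O[C:5](=[O:7])[CH:2]=[C:1]=[O:8].FC(F)(F)[C:4](C(F)(F)F)=[O:6]>>CC(C)O[C:5]1=[CH:2][C:1](=[O:8])[O:6][C:4](C(F)(F)F)(C(F)(F)F)[O:7]1` is to make two bonds, O7-C4 and C1-O6, and to break none outright. Everything else is a shuffle of double bonds. One partner is a ketene that carries an isopropyl ester: C1 is the ketene carbon, double-bonded to both C2 and O8, and C2 bears one hydrogen and the ester carbon C5, whose carbonyl oxygen is O7. The other partner is hexafluoroacetone, with O6 double-bonded to C4 and two trifluoromethyl groups on C4.

Read along the ketene partner and you get four atoms in a row: O7, C5, C2 and C1. The two ends of that row are the atoms that take up the two atoms of the ketone, O7 bonding to C4 and C1 bonding to O6.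

Now look at what that does to the drawing. C4-O6 drops to a single bond, so C4 ends up with four single bonds: two to trifluoromethyl groups, one to O6 and one to O7. O7-C5 drops to a single bond. C5-C2 rises to a double bond. C2-C1 drops to a single bond. C1-O8 is drawn double on both sides, and O8 stays outside the new ring as a carbonyl oxygen. The product is a six-membered ring of C1, C2, C5, O7, C4 and O6, with an isopropoxy group on C5.

So how high is the pass between the two partners and this ring?

Energies are electronic, at B3LYP-D3(BJ)/def2-SVP; the barrier is counted from the complex of the two partners; each number in a solvent rests on single points at the gas-phase geometries and is set against the gas phase; 0.5 kcal/mol or less counts as about the same. The calculation finds a barrier of 6.1 kcal/mol in the gas phase. C2 keeps its one hydrogen on both sides of this step. In the conductor-like model acetonitrile raises the barrier by 0.1 kcal/mol and toluene raises it by 0.1 kcal/mol: both count as about the same as in the gas phase. The isopropyl group stays on its oxygen at C5 on both sides of the step as well. In SMD acetonitrile lowers the barrier by 0.1 kcal/mol and toluene lowers it by 0.1 kcal/mol: both count as about the same as in the gas phase. For each solvent the two continuum models, the conductor-like one and SMD, give barriers within 0.5 kcal/mol of each other. By charge is meant the IAO charge. The labelled atoms are C1, C2, C5, O7 and O8 of the ketene partner and C4 and O6 of the ketone, and at them O7-C4 forms, C1-O6 forms, C5-C2 rises to a double bond, O7-C5 drops to a single bond, C2-C1 drops to a single bond and C4-O6 drops to a single bond. At the transition state the labelled atoms bear about as much charge, signs aside, as at the reactant end of the path. In every 100 steps computed alike whose labelled atoms bear about as much charge, signs aside, at the transition state, acetonitrile in the conductor-like model lowers the barrier in 46, raises it in 18 and leaves it about the same in 36: this step belongs to the 36 with about the same barrier; in SMD acetonitrile leaves this step's barrier about the same.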